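In `Fc1ccccc1-[c:3]1[n:6][n:2][n:9](-c2ccccc2)[n:1]1>>Fc1ccccc1[C:3]#[N+:1][N-:9]c1ccccc1.[N:6]#[N:2]`, two bonds have to be broken, C3-N6 and N9-N2, and no pair of atoms that is unbonded in the reactant becomes bonded. As drawn, from left to right, this step is a loss of dinitrogen from a 2,5-disubstituted tetrazole to a nitrile imine.

The reactant, `Fc1ccccc1-[c:3]1[n:6][n:2][n:9](-c2ccccc2)[n:1]1`, is a five-membered ring of one carbon atom and four nitrogen atoms. Walking round that ring from the carbon, one meets C3, N6, N2, N9 and N1, and N1 closes the circuit back to C3. Two of these ring atoms bear substituents. C3 carries an ortho-fluorophenyl group, with the fluorine on the aryl carbon next to the one bonded to C3. N9 carries an unsubstituted phenyl group. N6, N2 and N1 bear nothing beyond their ring neighbours.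

The two breaking bonds are C3-N6, which joins the ring carbon to a bare nitrogen, and N9-N2, which joins the phenyl-bearing nitrogen to another bare nitrogen. N6 and N2 are bonded to each other, and these two breaks cut that pair out of the ring as one unit. The pair leaves as dinitrogen, `[N:6]#[N:2]`, drawn with a triple bond between N2 and N6 and with no substituent on either atom.

What stays behind is an open chain of three atoms, C3, N1 and N9, with N1 in the middle, still attached to both of the others. This is the nitrile imine `Fc1ccccc1[C:3]#[N+:1][N-:9]c1ccccc1`. It is drawn with a triple bond between C3 and N1, a positive formal charge on N1 and a negative formal charge on N9. The ortho-fluorophenyl group remains on C3 and the phenyl group remains on N9, so each end of the chain keeps the substituent it had in the ring. One neutral molecule thus gives two neutral molecules, and the bonds that change all lie within the ring of the reactant.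

How far a bond has come means the share that it has made of its change in Wiberg bond order between the path's two ends; energies are electronic, at B3LYP-D3(BJ)/def2-SVP, in the gas phase, counted from the minimum at the reactant end of the path. This step's barrier is 37.7 kcal/mol and its reaction energy +16.4 kcal/mol. At the saddle point C3-N6 measures 1.78 Å (bond order 0.53) and N9-N2 measures 2.22 Å (bond order 0.29). 68%: so far, on the mean, the two breaking bonds have come at the saddle point; over 74 steps of the class, computed alike, the median is 68%, and the middle eight tenths run from 67% to 71%: this step lies at that median. Halved at the median of their reaction energies, +20.4 kcal/mol, these steps show a median of 68% at the saddle points of the less uphill half and of 69% in the other half: within a point of each other: in this class the two halves do not part; this step is of the less uphill half. Taken class by class, 87 classes computed alike: the classes' saddle points lie at a median of 27% in the third with the most downhill median reaction energies (-107.9 kcal/mol to -31.5 kcal/mol), 39% in the middle third, 51% in the third at the uphill end (-9.5 kcal/mol to +39.7 kcal/mol); this step's class, at +20.4 kcal/mol, belongs to the last third; for related steps textbooks know this direction, the more downhill the earlier the saddle point, as the Hammond postulate. A next step of this step's class has 3 points to allow for around the class's median: eight of ten or more of its steps keep within that.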